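`C[CH:4]1C[C:7]1(NO)[OH:1].[NH:3]=[CH2:9]`

To make C4-C9 and N3-H1 and to break C4-C7 and O1-H1 in `C[CH:4]1C[C:7]1(NO)[OH:1].[NH:3]=[CH2:9]>>C[CH:4](C[C:7](NO)=[O:1])[CH2:9][NH2:3]`, what has to change at the named atoms, and what barrier does this step carry? In this step, as in every member of its class, a carbon-carbon bond forms, a hydrogen-nitrogen bond forms, a carbon-carbon bond breaks, a hydrogen-oxygen bond breaks, a carbon-oxygen single bond becomes a double bond and a carbon-nitrogen double bond becomes a single bond; the members are steps that start from two molecules, all from a public data set and recomputed here. In the steps of one class the same bonds change and the same ones share an atom; the members have at most 10 non-hydrogen atoms.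

The ring molecule is a cyclopropane whose three carbons are C4, C7 and one unlabelled methylene carbon. C4 carries a methyl group and one hydrogen. C7 carries two groups: the hydroxyl group, made up of O1 and H1, and a hydroxyamino group attached through its nitrogen. The partner is methanimine, with a double bond between the methylene carbon C9 and N3, and N3 bears one hydrogen. C4-C7 breaks, which opens the three-membered ring, and C4-C9 forms, which joins the imine carbon to C4. O1-H1 breaks and N3-H1 forms, which places H1 on nitrogen. C7-O1 rises to a double bond and C9-N3 drops to a single bond. At the saddle point the reacting atoms C4, C7, O1, H1, N3 and C9 form a ring of six. The product is an open chain with a hydroxamic acid end: C7 is now a carbonyl carbon, and C4 bears a new aminomethyl branch, made up of C9 and N3.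

In this class two molecules meet at the saddle point; its barriers here are measured from the separated molecules, at B3LYP-D3(BJ)/def2-SVP, on that level's own geometries and harmonic frequencies, each gas ideal at 1 atm, 298.15 K. To reach a free energy of activation the electronic barrier is corrected for zero-point energy, for thermal enthalpy and, through minus the temperature times its change, for entropy. In free energy the barrier of this step reads 27.8 kcal/mol, in electronic energy 15.1 kcal/mol: they differ by the correction, +12.7 kcal/mol. Taken alone the entropy term amounts to +13.6 kcal/mol; joining two freely moving molecules into one unit at the saddle point trades translation and rotation for vibration. Among 129 steps of this class the correction runs from +9.9 kcal/mol to +12.4 kcal/mol in four cases of five, with +11.1 kcal/mol as its median; the step told here lies over that range. An estimate for a further step of the class: its electronic barrier and 11.1 kcal/mol on top, give or take 1.3 kcal/mol; at least four counted steps in five bear that out. The rule's answer for this step is 26.2 kcal/mol, the calculated barrier 27.8 kcal/mol; they part by 1.6 kcal/mol: outside the margin. With the geometries unchanged, a better level, ωB97M-V/def2-TZVP, gives this step an electronic barrier of 25.6 kcal/mol.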